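How high is the barrier for this step, and what does its transition state look like: `CO[C:4]([O:9][CH2:1][C:8](c1ccc(F)cc1)=[CH2:3])=[S:2]>>CO[C:4](=[O:9])[S:2][CH2:3][C:8](c1ccc(F)cc1)=[CH2:1]`?

Let us begin with what a forecaster could see before any calculation: the two structures, the bonds that change, the level, the medium and the question. It could see no number from the calculation. So let us read the drawing the same way. In the reactant, C4 carries a methoxy group, a double bond to S2 and a single bond to O9. O9 is joined to the methylene C1, and C1 is joined to C8. C8 bears the fluorophenyl ring and a double bond to the methylene C3. In the product, S2 is joined to C3, C4 carries a double bond to O9, and the double bond of the allyl part lies between C1 and C8. S2-C3 forms and O9-C1 breaks. C4-O9 rises to a double bond, and S2-C4 drops to a single bond. C1-C8 rises to a double bond, and C8-C3 drops to a single bond.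

As drawn, from left to right, this step is a concerted [3,3] rearrangement of an O-allylic thiono compound to the S-allylic thiolo compound.

The forecaster reasoned that a carbon-oxygen double bond would replace a carbon-sulfur double bond. It concluded that the step should release plenty of energy. The forecaster expected an early transition state from that driving force, with the breaking bond only modestly stretched and the forming bond still long. It reasoned that sulfur is large and polarizable, so the forming bond should stay long at the transition state. The forecaster thought that the aryl group on C8 would lower the barrier somewhat. It expected moderate heating to be enough, and it guessed a barrier from that.

Now to the molecule as computed. At the transition state the reacting atoms form a ring of six atoms, S2, C4, O9, C1, C8 and C3, in a chair, lying roughly as in the chair form of cyclohexane. The saddle point has a single imaginary frequency of 386i cm-1. Of the stretching of the two forming and breaking bonds in the imaginary mode, O9-C1 makes up 75%.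

Take the breaking bond next. The calculation has O9-C1 at 1.45 Å at the reactant end of the path and O9-C1 at 1.92 Å at the transition state. The forecast of 2.05 Å for O9-C1 came out 0.13 Å too long, which counts as a hit. For the forming bond, the optimised path has S2-C3 at 1.84 Å at the product end of the path and S2-C3 at 2.60 Å at the transition state. The forecast of 2.55 Å for S2-C3 came out 0.05 Å too short, which counts as a hit.

How far have the bonds come? Here by bond order is meant the Wiberg bond order in the IAO basis, by charge the IAO charge, at B3LYP-D3(BJ)/def2-SVP. The two bonds in question show an S2-C3 bond order of 0.29 at the transition state and an O9-C1 bond order of 0.41. Around C4 stand a C4-O9 bond order of 1.40 and an S2-C4 bond order of 1.35. Around C8 stand a C1-C8 bond order of 1.32 and a C8-C3 bond order of 1.52. S2-C3 has covered 30% of the way to its product bond order, and O9-C1 has covered 54% of the way to its product bond order. The two forming and breaking bonds have made 42% of their change in bond order on average. The blind forecast that the transition state would be early does not hold: this is a central transition state. As for the course of the path, along the path the bonds change in one stage, and along the path S2-C3 lags behind O9-C1.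

That leaves the energy. Note that energies are given in electronic energy at ωB97M-V/def2-TZVP//B3LYP-D3(BJ)/def2-SVP in the gas phase, unless something else is named, and a barrier is counted from the reactant at its lowest located minimum. The step as drawn carries a reaction energy of -16.2 kcal/mol in electronic energy between the separate, relaxed molecules of the two sides at ωB97M-V/def2-TZVP//B3LYP-D3(BJ)/def2-SVP in the gas phase. For the climb itself, the calculation yields a barrier of 31.3 kcal/mol in electronic energy above the reactant at its lowest located minimum at ωB97M-V/def2-TZVP//B3LYP-D3(BJ)/def2-SVP in the gas phase. The blind forecast of 26.0 kcal/mol for the barrier in electronic energy above the reactant at its lowest located minimum at ωB97M-V/def2-TZVP//B3LYP-D3(BJ)/def2-SVP in the gas phase came out 5.3 kcal/mol too low.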